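A: Start with what is drawn. The reactant is `C=[C:5](/[C:4](C)=[CH:7]\C)[CH:3](O)[OH:1]`. C3 carries two hydroxyl groups and a hydrogen, and one of those hydroxyl groups is O1 with H1. C3 is bonded to C5, which also bears a terminal methylene group through a double bond. C5 is joined to C4, C4 has a methyl group, and C4 is doubly bonded to C7, which has a methyl group of its own.

B: And the products?

A: `[O:1]=[CH:3]O` and `C=[C:5]=[C:4](C)[CH2:7]C`. C7-H1 forms. O1-H1 breaks, and C3-C5 breaks too. C3-O1 rises to a double bond, C5-C4 rises to a double bond, and C4-C7 drops to a single bond. The reacting atoms H1, O1, C3, C5, C4 and C7 close a ring of six atoms at the transition state.

B: What would one say of it with the structures alone?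

A: The forecaster reasoned that the second hydroxyl group on C3 should support the growing carbonyl group and ease the cleavage. It thought that the cumulated double bonds of the hydrocarbon product and the lost conjugation would work against the step. Weighing the two, the forecaster expected a barrier somewhat under that of a plain hydrocarbon case.

B: And the course of the bond changes?

A: The forecaster expected the hydrogen transfer to run ahead of the heavy-atom cleavage, so that C7-H1 would change before C3-C5. It pictured one passage with no intermediate and no shoulder, and it expected the transition state to sit midway between the two ends.

B: Then let us walk the path. Which conventions apply?

A: For what comes next, energies are given in electronic energy at B3LYP-D3(BJ)/def2-SVP in the gas phase, unless something else is named, and a barrier is counted from the minimum at the reactant end of the path. Also, the bond orders are of Wiberg's kind, in the IAO basis.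

B: Where do H1 and the two carbon atoms C3 and C5 stand on the reactant side of the stretch?

A: 26% into the stretch of the path in which the bonds change, the electronic energy at B3LYP-D3(BJ)/def2-SVP in the gas phase stands at 16.7 kcal/mol above the minimum at the reactant end of the path; C7-H1 is 1.75 Å long (bond order 0.09), O1-H1 is 0.98 Å long (0.76), C3-C5 is 1.70 Å long (0.85).

B: How high is the top?

A: The path's summit corresponds to a 40.4 kcal/mol barrier in electronic energy above the minimum at the reactant end of the path at B3LYP-D3(BJ)/def2-SVP in the gas phase. A single-point energy on the same geometries yields a 46.9 kcal/mol barrier in electronic energy above the minimum at the reactant end of the path at ωB97M-V/def2-TZVP//B3LYP-D3(BJ)/def2-SVP in the gas phase.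

B: How does that compare with the estimate made from the structures?

A: On the height, the blind forecast of 38.0 kcal/mol for the barrier in electronic energy above the minimum at the reactant end of the path at B3LYP-D3(BJ)/def2-SVP in the gas phase lies 2.4 kcal/mol under the calculated value.

B: Where in the stretch is that summit?

A: The transition state comes at 54% of the stretch of the path in which the bonds change. Regarding its position, the blind forecast that the transition state would be central holds: judged by how far the bond changes have come, the transition state is central.

B: Now the three sigma bonds, one at a time. Where does each pass its midpoint?

A: For the two bonds to hydrogen, O1-H1 reaches half of its change at 50% of the stretch of the path in which the bonds change, and C7-H1 reaches half of its change at 52% of that stretch. For the carbon-carbon bond, C3-C5 reaches half of its change at 55% of that stretch.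

B: What is to be made of the sequence?

A: The blind forecast that C7-H1 would change before C3-C5 along the path stays open: the calculation does not settle it.

B: Is there any break in the course of the bond changes?

A: As to the number of stages, the forecast that the path would run in one stage holds: along the path the bonds change in one stage.

B: Finish at the product side. Look at the former H1 on C7 and at the gap between the two fragments.

A: 96% into the stretch of the path in which the bonds change, the electronic energy at B3LYP-D3(BJ)/def2-SVP in the gas phase stands at 19.3 kcal/mol above the minimum at the reactant end of the path; C7-H1 is 1.10 Å long (bond order 0.88), O1-H1 is 1.89 Å long (0.04), C3-C5 is 2.38 Å long (0.08).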